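Look at the two drawings before anything else. The fluoro member is `F[C:9](=[CH2:5])[CH:4]=[O:3].C1CO[CH:2]=[CH:6]C1>>F[C:9]1=[CH:4][O:3][C@@H:2]2OCCC[C@@H:6]2[CH2:5]1`, and the chloro member is `Cl[C:9](=[CH2:5])[CH:4]=[O:3].C1CO[CH:2]=[CH:6]C1>>Cl[C:9]1=[CH:4][O:3][C@@H:2]2OCCC[C@@H:6]2[CH2:5]1`. In each, an enal meets the same six-membered cyclic enol ether, `[CH:6]1=[CH:2]OCCC1`. Two bonds form, C5-C6 and O3-C2, and the reacting atoms make a ring of six atoms at an exo transition state. Where does the halogen sit? On C9, an atom that takes on no new bond itself and stands between C5 and C4, next to the methylene end that bonds to C6.

What would you say from the structures alone? The forecaster reasoned that the reaction would depend on how low the acceptor orbital of the enal lies. It reasoned that both halogens pull density away through the sigma frame, but that fluorine would push back strongly through the pi system and cancel part of that pull. Chlorine was thought to give back much less, so the forecaster expected the chloro enal to be the better partner for C6. It expected the chloro member to have the lower barrier, by a gap that it named.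

Before any energy, the convention: the level is ωB97M-V/def2-TZVP//B3LYP-D3(BJ)/def2-SVP in the gas phase and the energies are given in electronic energy, unless something else is named; a barrier is counted from the separated molecules. On the order of the two members, the blind forecast that the chloro member would have the lower barrier holds: the barrier in electronic energy above the separated molecules at ωB97M-V/def2-TZVP//B3LYP-D3(BJ)/def2-SVP in the gas phase for the chloro member, 21.0 kcal/mol, is lower than that for the fluoro member, 25.4 kcal/mol. As for the size of the difference, the blind forecast of 1.5 kcal/mol for the gap by which the chloro member would lie below the other, both barriers taken in electronic energy above the separated molecules at ωB97M-V/def2-TZVP//B3LYP-D3(BJ)/def2-SVP in the gas phase, came out 2.9 kcal/mol too small. From one member to the other, the barrier in electronic energy above the separated molecules at ωB97M-V/def2-TZVP//B3LYP-D3(BJ)/def2-SVP in the gas phase of the fluoro member lies 4.4 kcal/mol above that of the chloro member.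

Now go to the saddle points, and note that bond orders are Wiberg bond orders in the IAO basis, at B3LYP-D3(BJ)/def2-SVP. The halogen stands next to C5. Start with the bond made there: at the transition state of the fluoro member, C5-C6 is further along than O3-C2, and at the transition state of the chloro member, C5-C6 is further along than O3-C2. By the computed geometries, the transition state is early in both members. Setting the pair side by side, the two members are about the same in the C5-C6 distance, the share of its change in bond order that C5-C6 has made and the share of its change in bond order that O3-C2 has made, all at the transition state. What is left that differs? The carbon-oxygen contact: O3-C2 at the transition state of the chloro member, 2.41 Å, is longer than that bond at the transition state of the fluoro member, 2.31 Å. Where does each step end? In the calculation, the reaction energy in electronic energy between the separate, relaxed molecules of the two sides at ωB97M-V/def2-TZVP//B3LYP-D3(BJ)/def2-SVP in the gas phase for the chloro member, -35.0 kcal/mol, is lower than that for the fluoro member, -32.6 kcal/mol. And how does the O3-C2 distance go with the barrier here?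

In this pair the lower barrier in electronic energy above the separated molecules at ωB97M-V/def2-TZVP//B3LYP-D3(BJ)/def2-SVP in the gas phase goes with the longer O3-C2 distance at the transition state.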